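A: Here is the step: `C[C:7]1=[N:6][C@H:3](C)[CH2:8]1>>C[C:7](/[N:6]=[CH:3]\C)=[CH2:8]`. C8-C3 breaks, and no new bond forms. C8-C7 rises to a double bond, N6-C3 rises to a double bond, and C7-N6 drops to a single bond.

B: So a single connection is cut, and the rest is a change of bond type?

A: Yes. The reactant is a four-membered ring of C7, N6, C3 and C8. With C8-C3 broken, an open chain remains, running C8, C7, N6, C3.

B: What does each ring atom carry as drawn?

A: C7 bears a methyl group and holds the one double bond of the ring, to N6. C3 bears a methyl group and one hydrogen, and it is the stereocentre. C8 is the methylene of the ring.

B: Where does the breaking bond stand relative to that double bond?

A: Opposite it in the ring: C8-C3 shares no atom with C7-N6. C8 is bonded to C7 and C3 is bonded to N6, so each end of the breaking bond stands next to one atom of the double bond.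

B: Does any hydrogen have to move?

A: None does. C8 has two hydrogens on both sides of the arrow, C3 has one, and both methyl groups stay on their carbons. N6 keeps both its neighbours, C7 and C3, so the nitrogen ends up inside the chain and not at an end.

B: And the product as drawn?

A: It is a chain with two double bonds, C8-C7 and N6-C3, joined through the single bond C7-N6. C8 is now a methylene end, and C3 is a doubly bonded carbon with its hydrogen and its methyl group.

B: How high is the pass from the ring to the chain?

A: Energies are electronic, at B3LYP-D3(BJ)/def2-SVP; the barrier is counted from the minimum at the reactant end of the path; each number in a solvent rests on single points at the gas-phase geometries and is set against the gas phase; 0.5 kcal/mol or less counts as about the same. In the calculation, the ring opening has a barrier of 39.3 kcal/mol in the gas phase.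

A: In acetonitrile the conductor-like model raises the barrier by 0.6 kcal/mol and SMD raises it by 1.5 kcal/mol.

A: In toluene the conductor-like model raises the barrier by 0.3 kcal/mol and SMD raises it by 1.1 kcal/mol: the first counts as about the same as in the gas phase.

A: Between the two solvents in the conductor-like model the barrier differs by 0.3 kcal/mol, which counts as about the same.

B: Charges are IAO charges. The labelled atoms are C3, N6, C7 and C8, the four atoms of the ring as drawn, and at them C8-C3 breaks, C8-C7 and N6-C3 rise to double bonds, and C7-N6 drops to a single bond.

A: Signs aside, the labelled atoms bear 0.12 e more charge at the transition state than at the reactant end of the path.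

A: In every 100 steps computed alike whose labelled atoms bear over 0.10 e more charge, signs aside, at the transition state, acetonitrile in the conductor-like model lowers the barrier in 64, raises it in 16 and leaves it about the same in 20: this step belongs to the 16 with the higher barrier; in SMD acetonitrile raises this step's barrier.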